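Which bonds change, and between which labelled atoms, in the step `N#C[C:4]1=[C:5](c2ccc(Br)cc2)[C@@H:7]2O[C@H:3]1[CH:2]=[CH:8]2>>N#C[C:4]#[C:5]c1ccc(Br)cc1.o1[cH:7][cH:8][cH:2][cH:3]1`? C4 carries the cyano group and C5 the para-bromophenyl group, and these two carbons share a ring double bond in the reactant. C3 and C7, the two bridgehead carbons next to them, each carry one hydrogen and the bridging oxygen. The step drawn here, read from left to right, is a retro-Diels-Alder loss of an alkyne from a 7-oxanorbornadiene to a furan. The reactant, `N#C[C:4]1=[C:5](c2ccc(Br)cc2)[C@H:7]2[CH:8]=[CH:2][C@@H:3]1O2`, is a bicycle: a six-membered carbon ring spanned by a single oxygen bridge. C3 and C7 are also joined through C2 and C8, which carry one hydrogen each and share the second double bond. The product side has two molecules. One is the alkyne `N#C[C:4]#[C:5]c1ccc(Br)cc1`, in which the cyano group and the para-bromophenyl group stand on the two ends of a carbon-carbon triple bond. The other is furan, `[cH:2]1[cH:8][cH:7]o[cH:3]1`, a five-membered ring of four carbons and one oxygen. No bond on the product side joins two atoms that were unbonded in the reactant. C3-C4 breaks, and this bond joins a bridgehead to the carbon with the cyano group. C7-C5 breaks, and this bond joins the other bridgehead to the carbon with the para-bromophenyl group. C4 and C5, each joined to three neighbours in the reactant, have two neighbours in the alkyne, and C4-C5 rises to a triple bond. C7-C8 rises to a double bond, C2-C3 rises to a double bond, and C8-C2 drops to a single bond. All energies are electronic energies in the gas phase; both levels are run on one set of geometries, from B3LYP-D3(BJ)/def2-SVP; reaction energies are differences between the separate, relaxed molecules of the two sides. At B3LYP/def2-SVP this step's reaction energy is 4.3 kcal/mol; at B3LYP-D3(BJ)/def2-SVP it is 13.7 kcal/mol: a shift of +9.4 kcal/mol. In this class, with 242 steps counted, the shift has its median at +7.0 kcal/mol; +5.5 kcal/mol to +10.2 kcal/mol holds eight of ten; this step is among those counted and lies inside that span. With a further step of this class in hand, add 7.0 kcal/mol to its reaction energy at B3LYP/def2-SVP to estimate the one at B3LYP-D3(BJ)/def2-SVP, usually to within 3.2 kcal/mol (how far that span reaches from its median); that margin is on the change of level alone. For this step the rule yields 4.3 kcal/mol plus 7.0 kcal/mol, that is 11.3 kcal/mol; at B3LYP-D3(BJ)/def2-SVP the calculation gives 13.7 kcal/mol; the difference, 2.4 kcal/mol, is inside the margin.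

How often such an estimate holds was counted on some computed cases of the class; for further cases it may hold less often.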